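`C/[CH:1]=[CH:9]/[CH2:4][O:7][C:6]#[N:8]`

Note to self on this pair. Both substrates have a cyano group on oxygen, and that oxygen sits on the methylene end, C4, of a three-carbon allyl unit: `C/[CH:1]=[CH:9]/[CH2:4][O:7][C:6]#[N:8]` and `COC/[CH:1]=[CH:9]/[CH2:4][O:7][C:6]#[N:8]`. The alkene runs from C9 to C1. The outer alkene carbon, C1, is where the two differ: it carries a methyl group in the first and a methoxymethyl group in the second. Nothing else changes. The methoxy oxygen of that group stands one carbon away from C1, outside the reacting atoms.

The reaction has the same form in both: `C/[CH:1]=[CH:9]/[CH2:4][O:7][C:6]#[N:8]>>C[C@@H:1]([CH:9]=[CH2:4])[N:8]=[C:6]=[O:7]` for the methyl member and `COC/[CH:1]=[CH:9]/[CH2:4][O:7][C:6]#[N:8]>>COC[C@H:1]([CH:9]=[CH2:4])[N:8]=[C:6]=[O:7]` for the methoxymethyl member. Reading the labels: N8-C1 forms and O7-C4 breaks, and C1, C9, C4, O7, C6 and N8 make a ring of six atoms at the transition state. C4-C9 rises to a double bond, C9-C1 drops to a single bond, C6-O7 rises to a double bond, and C6-N8 drops from a triple to a double bond. The varied group sits directly on an atom that gains a bond, and C4, the atom that loses its oxygen, is two bonds away from C1.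

What does the swap at C1 do to the barrier? What happens at the transition state to the new bond on C1, and to the old bond at C4? And where does each member end up?

Barrier now. What follows is electronic energy at ωB97M-V/def2-TZVP on geometries from B3LYP-D3(BJ)/def2-SVP in the gas phase wherever nothing else is named, with each barrier counted from the reactant at its lowest located minimum. In this pair, from the methoxymethyl member to the methyl member the barrier in electronic energy above the reactant at its lowest located minimum at ωB97M-V/def2-TZVP//B3LYP-D3(BJ)/def2-SVP in the gas phase goes down by 1.4 kcal/mol, from 18.9 kcal/mol to 17.5 kcal/mol.

On to the transition states. For the bonds, bond orders are Wiberg bond orders in the IAO basis, at B3LYP-D3(BJ)/def2-SVP. Start at the changed atom with N8-C1, then go to the bond at the other end of the ring, O7-C4. Setting the two members side by side, the two members are about the same in the mean share of their change in bond order that the two forming and breaking bonds have made, the share of its change in bond order that N8-C1 has made, the share of its change in bond order that O7-C4 has made and the synchronicity, all at the transition state.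

In each member, which of the two bonds has come further? At the transition state of the methyl member, O7-C4 is further along than N8-C1, and at the transition state of the methoxymethyl member, N8-C1 is less advanced than O7-C4. Along the path, the transition state is early in both members.

Now the far end of the step. The products are `[CH2:4]=[CH:9][C@H:1](C)[N:8]=[C:6]=[O:7]` and `[CH2:4]=[CH:9][C@@H:1](COC)[N:8]=[C:6]=[O:7]`, each with an isocyanate group on C1 and a vinyl group beside it. For these two ends, the reaction energy in electronic energy between the separate, relaxed molecules of the two sides at ωB97M-V/def2-TZVP//B3LYP-D3(BJ)/def2-SVP in the gas phase for the methyl member, -25.4 kcal/mol, is higher than that for the methoxymethyl member, -27.0 kcal/mol.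

A second pair of barriers goes beside the opening one. For the structures' own method, the barrier in electronic energy above the reactant at its lowest located minimum at B3LYP-D3(BJ)/def2-SVP in the gas phase for the methoxymethyl member, 14.8 kcal/mol, is higher than that for the methyl member, 13.3 kcal/mol.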